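A forecaster had the structures of this step in front of it, along with the bonds that change: `C[C:8](O)=[O:9].[H]/N=[CH:4]\[CH:2]=[CH2:1]>>[CH:1]#[CH:2].[H]/N=[CH:4]\[C:8](C)(O)[OH:9]`. No energy, length or charge from the calculation was open to it. Partner A is `[H]/N=[CH:4]\[CH:2]=[CH2:1]`, which bears C1, C2, C4 and H1, and partner B is `C[C:8](=[O:9])O`, which bears C8 and O9. The drawing settles the bookkeeping. C8 forms a new bond to C4, and H1 passes from C1 to O9, where the new bond O9-H1 forms. C4-C2 breaks, C1-H1 breaks, and C8-O9 drops to a single bond. Two bonds form and two break. C1 and C2 leave as `[CH:1]#[CH:2]`, and the remaining atoms make up `[H]/N=[CH:4]\[C:8](C)(O)[OH:9]`. At the transition state the reacting atoms form a ring of six atoms: C8, C4, C2, C1, H1 and O9.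

The forecaster reasoned that each part of this step would cost energy. A carbonyl carbon was expected to be a poor partner for an imine carbon. A vinylic carbon-hydrogen bond would have to break, and the leaving fragment would have to pass through a geometry close to linear. The carbonyl pi bond and the imine conjugation should both be disrupted, and the forecaster judged the gain from the new oxygen-hydrogen bond and the triple bond to be weak. The forecaster concluded that the step should be strongly endothermic and that its barrier should carry all of these costs. The forecaster reasoned that the transition state should resemble the product, and it pictured C4-C2 as already stretched and C8-C4 as fairly short. The forecaster judged the transition state to be late.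

The calculation now takes up the same questions. What follows is electronic energy at B3LYP-D3(BJ)/def2-SVP in the gas phase wherever nothing else is named, with each barrier counted from the separated molecules. The frontier orbitals of the separated partners come next. The gap from the HOMO of partner A to the LUMO of partner B, 7.4 eV, is larger than the gap from the HOMO of partner B to the LUMO of partner A, 6.2 eV. Between the two sides of the step, the calculation places a reaction energy of 51.9 kcal/mol in electronic energy between the separate, relaxed molecules of the two sides at B3LYP-D3(BJ)/def2-SVP in the gas phase. The path has a single stage, and its saddle point has a single imaginary frequency of 1086i cm-1. The climb to that saddle point is a barrier in electronic energy above the separated molecules at B3LYP-D3(BJ)/def2-SVP in the gas phase that comes to 99.6 kcal/mol. The blind forecast of 65.0 kcal/mol for the barrier in electronic energy above the separated molecules at B3LYP-D3(BJ)/def2-SVP in the gas phase came out 34.6 kcal/mol too low.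

The geometry of the saddle point comes next, starting with the bond that is being cleaved. The optimised structures give C4-C2 at 1.47 Å at the reactant end of the path and C4-C2 at 1.82 Å at the transition state. The forecast of 2.10 Å for C4-C2 came out 0.28 Å too long. The new carbon-carbon contact shows C8-C4 at 1.53 Å at the product end of the path and C8-C4 at 1.75 Å at the transition state. As to that contact, the forecast of 1.90 Å for C8-C4 came out 0.15 Å too long, which counts as a hit. For the migrating hydrogen, the computed saddle point has C1-H1 at 1.46 Å and O9-H1 at 1.11 Å. The motion across the saddle point is the next question. Of the stretching of the four forming and breaking bonds in the imaginary mode, C1-H1 makes up 51%, and of the stretching of the four forming and breaking bonds in the imaginary mode, O9-H1 makes up 37%.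

The electronic structure gives a second measure of the same point. The bond orders are of Wiberg's kind, in the IAO basis and the charges are IAO charges. The two other bonds of the ring show a C2-C1 bond order of 2.28 at the transition state and a C8-O9 bond order of 1.17. The migrating hydrogen carries 0.15 e on H1 at the reactant end of the path and 0.27 e on H1 at the transition state. The carbonyl carbon carries 0.54 e on C8 at the reactant end of the path and 0.43 e on C8 at the transition state.

How far has each bond come? C8-C4 has made 69% of its change in bond order, and C4-C2 has made 46% of its change in bond order. For the hydrogen, C1-H1 has made 67% of its change in bond order, and O9-H1 has made 65% of its change in bond order. On average the four forming and breaking bonds stand at 62% of their change in bond order. The blind forecast that the transition state would be late holds: this is a late transition state.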